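How far along its path does the saddle point of this step lie, and where does that place it among the steps of its class?

That is a good question, and we can take it slowly. Let us begin at the reactant end of the path, where no bond has started to change yet. The step as drawn is `N#CC[N+:9]([CH-:4][CH:2]=[CH2:8])=[CH2:3]>>N#CC[N:9]1[CH:4]=[CH:2][CH2:8][CH2:3]1`. The step drawn here, read from left to right, is a 1,5-electrocyclisation of a C-vinyl azomethine ylide.

Read the reactant atom by atom. N9 carries a formal positive charge and has three neighbours: C3, C4 and a methylene group that bears a cyano group. C3 is a methylene end, joined to N9 by a double bond. C4 has one hydrogen and carries the formal negative charge, and single bonds join it to N9 and to C2. C2 also has one hydrogen, and a double bond joins it to C8, another methylene end. Walk along the chain and you pass C3, N9, C4, C2 and C8: five atoms in a row, with C3 and C8 at the two ends and no bond between them.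

Now look at the other side of the arrow. The product has no formal charges as drawn, and it holds a five-membered ring with one nitrogen in it. To get there, C3-C8 forms: this new bond closes the chain on itself. It is the one bond that forms, and no bond breaks. N9-C3 drops to a single bond, and C2-C8 drops to a single bond as well. C4-C2 rises to a double bond. In the drawn product, then, C3 and C8 are the two methylene groups of the ring, and C4 and C2 are the two carbons of its one double bond, with C4 attached directly to N9.

What do the reacting atoms bear? The carbons C3, C4, C2 and C8 carry nothing but hydrogen beyond their bonds to one another and to N9. The one substituent stands on N9: the methylene group with its cyano group, which places the cyano group one carbon away from N9 on both sides of the arrow.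

How far a bond has come means the share that it has made of its change in Wiberg bond order between the path's two ends; energies are electronic, at B3LYP-D3(BJ)/def2-SVP, in the gas phase, counted from the minimum at the reactant end of the path. This step's barrier is 10.2 kcal/mol and its reaction energy -41.1 kcal/mol. The saddle point has C3-C8 at 2.49 Å (bond order 0.44). At the saddle point the forming bond has come 31% of its way; its class, 95 steps computed alike, has a median of 31%, with eight of ten from 30% to 33%: this step lies at that median. Cut in two at their median reaction energy, -40.9 kcal/mol, these steps stand so: the more downhill half has its saddle points at a median of 31%, the other half at 32%: within a point of each other: in this class the two halves do not part; this step is of the more downhill half. Beside two other classes computed alike, from the most downhill on, each with its median reaction energy and the median of how far the bonds have come at its saddle points: this step's own class, 95 steps: -40.9 kcal/mol, 31%; 701 steps of the kind a 1,3-dipolar cycloaddition of a nitrile sulfide to an alkene: -34.9 kcal/mol, 27%; 183 steps of the kind a 1,5-shift of an acyl group between the two oxygens of an enol ester of a 1,3-dicarbonyl compound: +0.3 kcal/mol, 50%. Eight of ten or more of the steps of this step's class keep within 2 points of its median; allow for as much on a next step of the class. At the more reliable ωB97M-V/def2-TZVP the median reaction energy for the 1,3-dipolar cycloaddition of a nitrile sulfide to an alkene would be about -45 kcal/mol in place of -34.9 kcal/mol.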